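Start with the groups at the reacting atoms in `O=c1o[cH:9][cH:7][cH:1][cH:3]1.COC(=O)[C:5](Cl)=[CH2:2]>>COC(=O)[C@:5]1(Cl)[C@H:9]2OC(=O)[C@H:3]([CH:1]=[CH:7]2)[CH2:2]1`. As drawn, from left to right, this step is a Diels-Alder reaction of a 2-pyrone with an alkene. The pyrone is a six-membered ring of five carbons and one oxygen, a cyclic ester. Its four carbons C9, C7, C1 and C3 form the diene. C9 is bonded to the ring oxygen and bears one hydrogen. C3, at the other end of that chain, is bonded to the ring carbonyl carbon and also bears one hydrogen. On the alkene, C5 carries a chlorine and a methyl ester group, while C2 is a methylene end with two hydrogens. Two bonds form: C3-C2 and C9-C5. C1-C7 rises to a double bond, and C3-C1, C7-C9 and C2-C5 each drop to a single bond. New in the product is a six-membered carbon ring, bridged across C3 and C9 by the ring oxygen and carbonyl group of the old pyrone. C5 now bears four non-hydrogen groups: chlorine, the ester group, C2 and C9. Both barriers are electronic energies in the gas phase, counted from the separated molecules, on geometries from B3LYP-D3(BJ)/def2-SVP. 13.2 kcal/mol at B3LYP-D3(BJ)/def2-SVP, 18.2 kcal/mol at ωB97M-V/def2-TZVP: this step's barrier moves by +5.0 kcal/mol between the two. The 180 steps of its class computed alike show +4.7 kcal/mol in the median for that change, eight of ten between +3.9 kcal/mol and +6.2 kcal/mol: this step lies inside that span. The barrier at ωB97M-V/def2-TZVP of a next step computed alike is estimated by its barrier at B3LYP-D3(BJ)/def2-SVP with the class's median added, give or take 1.5 kcal/mol: it held in eight of ten or more of these steps. For this step the sum of 13.2 kcal/mol and the median is 17.9 kcal/mol; the barrier at ωB97M-V/def2-TZVP is 18.2 kcal/mol, 0.3 kcal/mol away, within the allowance; without the median the distance is 5.0 kcal/mol. The 180 steps counted do not include this step.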